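`Fc1ccccc1[C:3]([CH:9]=[C:8]=[O:2])=[O:1].C[C:4]#[CH:7]`

One group changes, the one on C4. I start from the methyl member, `Fc1ccccc1[C:3]([CH:9]=[C:8]=[O:2])=[O:1].C[C:4]#[CH:7]>>C[c:4]1[o:1][c:3](-c2ccccc2F)[cH:9][c:8](=[O:2])[cH:7]1`. The methyl on C4 of `C[C:4]#[CH:7]` gives way to methoxy in `CO[C:4]#[CH:7]`. The other reactant, `Fc1ccccc1[C:3]([CH:9]=[C:8]=[O:2])=[O:1]`, stays the same.

I read the bonds off the drawing. Two bonds form: O1-C4 and C8-C7. The drawn product `C[c:4]1[cH:7][c:8](=[O:2])[cH:9][c:3](-c2ccccc2F)[o:1]1` has a six-membered ring. C4 gains one of those bonds, and the changed group sits directly on it. C7, at the other end of the triple bond, gains the other.

What does the swap do to the barrier? How long is each new bond at the transition state? What charge sits on the reacting atoms?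

I take the barrier now. What follows is electronic energy at ωB97M-V/def2-TZVP on geometries from B3LYP-D3(BJ)/def2-SVP in the gas phase wherever nothing else is named, with each barrier counted from the separated molecules. In the calculation, from the methoxy member to the methyl member the barrier in electronic energy above the separated molecules at ωB97M-V/def2-TZVP//B3LYP-D3(BJ)/def2-SVP in the gas phase goes up by 9.9 kcal/mol, from 10.7 kcal/mol to 20.6 kcal/mol. I commit to that number and turn to the transition states. By bond order is meant the Wiberg bond order in the IAO basis, by charge the IAO charge, at B3LYP-D3(BJ)/def2-SVP. The transition state is early in both members.

I begin with O1-C4, the bond on the changed atom. O1-C4 at the transition state of the methoxy member, 2.63 Å, is longer than that bond at the transition state of the methyl member, 2.33 Å. Then C8-C7, the second new bond. C8-C7 at the transition state of the methoxy member, 2.09 Å, is longer than that bond at the transition state of the methyl member, 1.98 Å. Which new bond has come further in each member? At the transition state of the methoxy member, O1-C4 is less advanced than C8-C7, and at the transition state of the methyl member, C8-C7 is further along than O1-C4.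

I go to the charges, starting at the atom that carries the group. The charge on C4 at the transition state of the methyl member, 0.15 e, is more negative than that at the transition state of the methoxy member, 0.28 e. Now O1, the atom it is bonding to. The charge on O1 at the transition state of the methoxy member, -0.51 e, is more negative than that at the transition state of the methyl member, -0.48 e. The other new bond has two atoms of its own. C7 comes next. The charge on C7 at the transition state of the methoxy member, -0.32 e, is more negative than that at the transition state of the methyl member, -0.26 e. Then C8. The charge on C8 at the transition state of the methoxy member, 0.44 e, and that at the transition state of the methyl member, 0.43 e, are about the same.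

Where does the step end? The reaction energy in electronic energy between the separate, relaxed molecules of the two sides at ωB97M-V/def2-TZVP//B3LYP-D3(BJ)/def2-SVP in the gas phase for the methoxy member, -70.0 kcal/mol, is lower than that for the methyl member, -56.6 kcal/mol.

One last check from the calculation: the barrier in electronic energy above the separated molecules at B3LYP-D3(BJ)/def2-SVP in the gas phase for the methyl member, 13.1 kcal/mol, is higher than that for the methoxy member, 3.8 kcal/mol.

And the O1-C4 distance at the transition state, how does it go with the barrier?

In this pair the lower barrier in electronic energy above the separated molecules at ωB97M-V/def2-TZVP//B3LYP-D3(BJ)/def2-SVP in the gas phase goes with the longer O1-C4 distance at the transition state.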